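Here is what the forecaster saw first: `[H]/[N:2]=[CH:6]/[C:1]1(N)[N:9]=[N:8]1>>N[c:1]1[n:8][n:9][nH:2][cH:6]1`. I read the drawing. On the left, C1, N8 and N9 make a three-membered ring, with a double bond between N8 and N9. C1 also bears an amino group and a side arm. In that arm C6 carries a double bond to N2, and N2 bears a hydrogen. On the right stands a five-membered ring of C1, N8, N9, N2 and C6, and the amino group stays on C1. So N2-N9 forms and C1-N9 breaks.

The forecaster pictured a ring expansion. The small ring would open at C1-N9 and N2 would close onto N9. The forecaster expected a strongly exothermic step. It reasoned that leaving the tight small ring and gaining a stabilised five-membered ring would drive the step. From that it inferred an early transition state. It thought the amino group on C1 would help by donating electron density to the carbon losing its bond. It argued that the imine arm would spread the developing charge through C1-C6. It also reasoned that the lone pair on N2 would already be placed to reach N9. Compensation for the lost bond should then be built in, and the barrier should lie well below that of the same ring without these substituents. The forecaster expected C1-N9 to be moderately stretched at the saddle point and N2-N9 to be still long.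

Now the calculation. I take the breaking bond. The computed structures have C1-N9 at 1.50 Å at the reactant end of the path and then C1-N9 at 1.65 Å at the transition state. The forecast of 2.05 Å for C1-N9 was 0.40 Å too long.

I move to the forming bond. The calculation places N2-N9 at 1.33 Å at the product end of the path. Against that stands N2-N9 at 1.41 Å at the transition state. The forecast of 2.35 Å for N2-N9 was 0.94 Å too long.

Lengths are one measure of how far each bond has come. I add a second one: by bond order is meant the Wiberg bond order in the IAO basis, by charge the IAO charge, at B3LYP-D3(BJ)/def2-SVP. The bonds that form and break carry a bond order of 1.05 for N2-N9 at the transition state and a bond order of 0.63 for C1-N9. Among the bonds that only change order I read a bond order of 1.57 for N2-C6, a bond order of 0.84 for C1-C6 and a bond order of 1.27 for C1-N8. To these I add a bond order of 0.85 for N9-N8. Now I convert to progress. N2-N9 has covered 81% of the way to its product bond order. By the same count, C1-N9 has covered 30% of the way to its product bond order. On average the two forming and breaking bonds stand at 55% of their change in bond order. The step also has a synchronicity of 0.54 at the transition state. The blind forecast that the transition state would be early does not hold: this is a central transition state. The path runs in one stage, and along the path C1-N9 lags behind N2-N9.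

I then look at the two atoms of the new bond. The first one carries -0.42 e on N2 at the reactant end of the path, then -0.06 e on N2 at the transition state. For its partner I read -0.06 e on N9 at the reactant end of the path, then -0.27 e on N9 at the transition state.

The energy question remains. I fix the convention: energies are given in electronic energy at ωB97M-V/def2-TZVP//B3LYP-D3(BJ)/def2-SVP in the gas phase, unless something else is named, and a barrier is counted from the minimum at the reactant end of the path. I commit to the overall balance: the step comes with a -35.5 kcal/mol reaction energy in electronic energy between the minima at the two ends of the path at ωB97M-V/def2-TZVP//B3LYP-D3(BJ)/def2-SVP in the gas phase. How high is the saddle point? Keeping the structures of the saddle point and of the minima on both sides as B3LYP-D3(BJ)/def2-SVP gave them, the barrier in electronic energy above the minimum at the reactant end of the path in the gas phase is 81.3 kcal/mol at B3LYP-D3(BJ)/def2-SVP, 85.8 kcal/mol at M06-2X/def2-TZVP and 83.7 kcal/mol at ωB97M-V/def2-TZVP. The blind forecast of 23.0 kcal/mol for the barrier in electronic energy above the minimum at the reactant end of the path at ωB97M-V/def2-TZVP//B3LYP-D3(BJ)/def2-SVP in the gas phase was 60.7 kcal/mol too low.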